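What does the barrier of this step come to in two kinds of calculation, and what should I allow for on a next step of its class?

Good question, and the place to begin is the groups on the reacting atoms in the step as drawn: `Brc1ccc(/[CH:4]=[CH:9]/[CH2:6][SiH3:2])cc1>>Brc1ccc([C@H:4]([SiH3:2])[CH:9]=[CH2:6])cc1`. As drawn, from left to right, this step is a 1,3-silyl shift of an allylsilane.

In the reactant, `[SiH3:2][CH2:6]/[CH:9]=[CH:4]/c1ccc(Br)cc1`, three carbons form the chain, C4, C9 and C6, and the double bond C9-C4 is drawn E. C4 carries one hydrogen and a benzene ring, and that ring holds a bromine para to C4. The bromine sits on none of the reacting atoms. C9 carries one hydrogen and stands between C4 and C6. C6 is a methylene carbon with two hydrogens, and its remaining bond goes to Si2. Si2 is the silicon of an unsubstituted silyl group: three hydrogens and C6 are its four neighbours. Silicon and the ring start at the two ends of the three-carbon chain, on C6 and C4.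

Between the two structures, Si2 changes its carbon partner. Si2-C6 breaks, and Si2-C4 is the new bond. C9-C4 drops to a single bond, and C6-C9 rises to a double bond. The hydrogens stay where they are drawn, each on its own atom. The product, `[CH2:6]=[CH:9][C@@H:4]([SiH3:2])c1ccc(Br)cc1`, has C4 bearing the silyl group, the bromine-carrying ring, one hydrogen and C9, drawn as one configuration; C9 and C6 are the new vinyl group, with C6 a methylene end.

Geometries from B3LYP-D3(BJ)/def2-SVP; on them electronic energies in the gas phase, barriers from the reactant at its lowest located minimum. This step's barrier is 48.0 kcal/mol at B3LYP-D3(BJ)/def2-SVP and 46.7 kcal/mol at B3LYP-D3(BJ)/def2-TZVP: it moves by -1.3 kcal/mol. The 138 steps of its class computed alike show -1.3 kcal/mol in the median for that change, eight of ten between -1.6 kcal/mol and -0.9 kcal/mol: this step lies inside that span. In eight of ten or more of these steps the class's median, added to the barrier at B3LYP-D3(BJ)/def2-SVP, gave the barrier at B3LYP-D3(BJ)/def2-TZVP to within 0.4 kcal/mol: on a next step of the class computed alike allow for that much. For this step too the sum came within the allowance: 46.7 kcal/mol, 0.0 kcal/mol from its barrier at B3LYP-D3(BJ)/def2-TZVP; without the median added the miss is 1.3 kcal/mol; this step is one of the 138 steps counted.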